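`COC[c:3]1o[cH:2][cH:5][cH:4]1.C[N:8]=[O:7]>>COC[C@:3]12O[C@H:2]([CH:5]=[CH:4]1)[O:7][N:8]2C`

`CC[c:3]1o[cH:2][cH:5][cH:4]1.C[N:8]=[O:7]>>CC[C@:3]12O[C@H:2]([CH:5]=[CH:4]1)[O:7][N:8]2C`

The two reactions shown share their class: either one, taken from left to right as drawn, is a hetero-Diels-Alder reaction of a diene with a heterodienophile.

The single change between the two: the methoxymethyl member carries a methoxymethyl group on C3, the ethyl member an ethyl group. Left-hand side of each: two molecules, a furan with that group on C3, and nitrosomethane, whose N8 carries a methyl group and is double-bonded to O7. In the furan, C3 and C2 are the two carbons bonded to the ring oxygen; C4 stands next to C3, C5 next to C2. Right-hand side of each: one bicyclic molecule. Two new bonds: C3-N8 forms and C2-O7 forms. They close a six-membered ring of C3, N8, O7, C2, C5 and C4, bridged between C3 and C2 by the furan oxygen. Among the bonds already present, N8-O7 drops to a single bond, C3-C4 drops to a single bond, C5-C2 drops to a single bond, and C4-C5 rises to a double bond. The changed group is attached to C3 on both sides, directly on an atom whose bonds change. On the right-hand side C3 has four single bonds: to that group, the ring oxygen, C4 and N8.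

Reactants and products keep their gas-phase structures, and the solvent model is applied to these in a single-point calculation; right-hand side less left-hand side, taken between the separate, relaxed molecules of the two sides: that is either member's reaction energy; the level B3LYP-D3(BJ)/def2-SVP and electronic energy are common to the four reaction energies; lower means more negative or less positive, and a lower member is named only where the two differ by more than 1.0 kcal/mol. The reaction energies in the gas phase are -5.2 kcal/mol (the methoxymethyl member) and -3.8 kcal/mol (the ethyl member); the methoxymethyl member's reaction energy is the lower of the two, by 1.4 kcal/mol. In a conductor-like polarizable continuum model of toluene, -4.6 kcal/mol is computed as the reaction energy of the methoxymethyl member, -4.0 kcal/mol as that of the ethyl member: too close to call, the difference being 0.6 kcal/mol. The difference, the ethyl member's reaction energy less the methoxymethyl member's, is what a formal exchange would cost or give: the ethyl member's reaction forwards together with the methoxymethyl member's backwards. The shifts from the gas phase to the conductor-like model of toluene are +0.6 kcal/mol (the methoxymethyl member) and -0.2 kcal/mol (the ethyl member); the difference was +1.4 kcal/mol and becomes +0.6 kcal/mol: a change of 0.8 kcal/mol. For this class the count runs over 479 pairs, which draw on 470 reactions: the median shift of a reaction energy is 1.1 kcal/mol in size, the median change of a difference 0.3 kcal/mol; eight in ten differences change by 0.7 kcal/mol or less; for the 337 pairs that can be ranked in the gas phase, the ranking in the conductor-like model of toluene is the same in 324, reversed in none and too close to call in 13; that count includes this pair. If a further pair from the class is to be judged, take the difference as it stands in the gas phase and use that value in the conductor-like model of toluene: eight pairs out of ten stay within 0.7 kcal/mol; the ranking is kept in 324 of 337 ranked pairs; single reaction energies are shifted at least twice as much, 1.1 kcal/mol against 0.3 kcal/mol in the median; the accuracy of the continuum model is not what these counts test. This pair's own difference changes by 0.8 kcal/mol between the two settings, outside the rule's 0.7 kcal/mol; and a ranking is possible in the gas phase (the methoxymethyl member lower) but not in the conductor-like model of toluene.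

How often such an estimate holds was counted on some computed cases of the class; for further cases it may hold less often.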